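Two bonds have to form in `N#CC[C:4]#[N+:6][S-:7].C/[CH:1]=[N:9]/c1ccccc1>>C[C@@H:1]1[S:7][N:6]=[C:4](CC#N)[N:9]1c1ccccc1`: C4-N9 and S7-C1. No bond has to break outright. C4-N6 is drawn triple on the left and double on the right. N9-C1 is drawn double and drops to a single bond. The step drawn here, read from left to right, is a 1,3-dipolar cycloaddition of a nitrile sulfide to an imine. Partner A is `N#CC[C:4]#[N+:6][S-:7]`, which bears C4, N6 and S7, and partner B is `C/[CH:1]=[N:9]/c1ccccc1`, which bears C1 and N9.

Now I look at the neighbours of the reacting atoms. C4 carries a methylene group, and that leads on to the cyano group. C1 carries a methyl group and one hydrogen. N9 carries the phenyl ring. The product holds a new five-membered ring.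

I have my questions ready. How long are the new bonds at the saddle point? How far has each one come? Which partner gives electrons? What does the shape change cost? How high is the barrier?

I start with the geometry. The saddle point shows C4-N9 at 2.03 Å and S7-C1 at 2.83 Å at the transition state. I set beside that a C4-N9 distance of 1.39 Å at the product end of the path and an S7-C1 distance of 1.87 Å. Does the motion across the saddle point involve both bonds? The optimised structure has a single imaginary frequency of 306i cm-1. C4-N9 makes up 82% of the stretching of the two forming bonds in the imaginary mode, and S7-C1 makes up 18% of the stretching of the two forming bonds in the imaginary mode.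

Next I need a measure of bonding. By bond order is meant the Wiberg bond order in the IAO basis, by charge the IAO charge, at B3LYP-D3(BJ)/def2-SVP. The calculation finds C4-N9 with a bond order of 0.33 at the transition state and S7-C1 with a bond order of 0.22. In terms of progress, C4-N9 has covered 29% of the way to its product bond order, and S7-C1 has covered 22% of the way to its product bond order. The two forming bonds have made 26% of their change in bond order on average. Where on the path does that put the saddle point? This is an early transition state.

Now the electrons. Partner B has given up 0.07 e of charge at the transition state, and partner A has taken up 0.07 e of charge at the transition state. I check the atoms on partner B's side of the new bond: N9 has -0.29 e on N9 at the reactant end of the path and then -0.25 e on N9 at the transition state. Which orbital pair lies closer? The gap from the HOMO of partner B to the LUMO of partner A at B3LYP-D3(BJ)/def2-SVP, 5.0 eV, is smaller than the gap from the HOMO of partner A to the LUMO of partner B at B3LYP-D3(BJ)/def2-SVP, 5.4 eV.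

I turn to energies. Unless something else is named, an energy here is an electronic energy at ωB97M-V/def2-TZVP on geometries from B3LYP-D3(BJ)/def2-SVP in the gas phase, and a barrier is counted from the separated molecules. Bending partner A takes 14.9 kcal/mol of electronic energy to distort partner A into its transition-state shape at B3LYP-D3(BJ)/def2-SVP in the gas phase. Bending partner B takes 2.7 kcal/mol of electronic energy to distort partner B into its transition-state shape at B3LYP-D3(BJ)/def2-SVP in the gas phase. Against these costs I place an electronic interaction energy of -23.2 kcal/mol between the two distorted partners at the transition state at B3LYP-D3(BJ)/def2-SVP in the gas phase.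

How high is the barrier, then? The calculation gives a barrier of -1.6 kcal/mol in electronic energy above the separated molecules at ωB97M-V/def2-TZVP//B3LYP-D3(BJ)/def2-SVP in the gas phase. Beside it stands a barrier of 10.9 kcal/mol in electronic energy above the complex of the two partners at ωB97M-V/def2-TZVP//B3LYP-D3(BJ)/def2-SVP in the gas phase. Counted from the separated molecules this barrier is negative: the two first bind to a complex 12.5 kcal/mol below them, and the saddle point still lies below where they started.

Where does the step end? I finish with a reaction energy of -53.5 kcal/mol in electronic energy between the separate, relaxed molecules of the two sides at ωB97M-V/def2-TZVP//B3LYP-D3(BJ)/def2-SVP in the gas phase.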